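`C/[CH:3]=[CH:4]/[CH2:9][SiH2:6]c1ccco1`

At the reactant end of the path, Si6 carries two hydrogens, a furan ring and the methylene carbon C9. C9 is bonded to C4, C4 is joined by a double bond to C3, and C3 bears a methyl group. The reaction as drawn is `C/[CH:3]=[CH:4]/[CH2:9][SiH2:6]c1ccco1>>C[C@@H:3]([CH:4]=[CH2:9])[SiH2:6]c1ccco1`. The step drawn here, read from left to right, is a 1,3-silyl shift of an allylsilane.

Set side by side, the two structures differ at three carbons and one silicon. The silicon atom is attached to C9 on the left and to C3 on the right: Si6-C9 breaks and Si6-C3 forms in the same step. The double bond is drawn between C3 and C4 on the left and between C4 and C9 on the right, which leaves C9 as a methylene end. On the right, C3 holds a hydrogen, the methyl group, Si6 and C4, and the structure is drawn with one defined configuration at that carbon. The furan ring and the two hydrogens on silicon are drawn alike on both sides. No atom leaves and none is added: the two structures are isomers. The drawing settles which bonds change. It leaves open where along the path the transition state lies and how high it stands.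

Energies and bond orders need a convention. Throughout, barriers are counted from the minimum at the reactant end of the path; unless something else is named they are given in electronic energy, in the gas phase, at B3LYP-D3(BJ)/def2-SVP. Likewise, the bond orders are of Wiberg's kind, in the IAO basis. The path runs in one stage.

In the computed path, the two bonds to look at are Si6-C3 and Si6-C9: at 3% of the stretch of the path in which the bonds change the electronic energy at B3LYP-D3(BJ)/def2-SVP in the gas phase is 25.0 kcal/mol above the minimum at the reactant end of the path, with Si6-C3 at 2.81 Å (bond order 0.03), Si6-C9 at 1.92 Å (0.81).

Where does the transition state lie? The transition state comes at 53% of the stretch of the path in which the bonds change. Counted by bond order, the two forming and breaking bonds have made 52% of their change in bond order at the transition state, on average: by that measure (under 40% early, over 60% late) it is central; where it lies on the way, in per cent of the stretch, is another measure.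

How high does it stand? The climb comes out in the calculation as a barrier of 47.9 kcal/mol in electronic energy above the minimum at the reactant end of the path at B3LYP-D3(BJ)/def2-SVP in the gas phase. Beside it stands a barrier of 45.5 kcal/mol in electronic energy above the minimum at the reactant end of the path at ωB97M-V/def2-TZVP//B3LYP-D3(BJ)/def2-SVP in the gas phase.

How do Si6-C3 and Si6-C9 stand at that saddle point? At 53% of the stretch of the path in which the bonds change the electronic energy at B3LYP-D3(BJ)/def2-SVP in the gas phase is 47.9 kcal/mol above the minimum at the reactant end of the path, with Si6-C3 at 2.29 Å (bond order 0.29), Si6-C9 at 2.32 Å (0.26).

At a point past the saddle, the atoms to watch remain Si6, C3 and C9: at 75% of that stretch the energy is 38.8 kcal/mol, with Si6-C3 at 2.07 Å (bond order 0.61), Si6-C9 at 2.58 Å (0.10). At 75% of that stretch the path is not yet at its end: the energy there lies 36.2 kcal/mol above the minimum at the product end of the path. The calculation finds a reaction energy in electronic energy between the minima at the two ends of the path at B3LYP-D3(BJ)/def2-SVP in the gas phase that comes to 2.6 kcal/mol.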